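Both paths start from the same two molecules, `c1ccc([C:6]#[N+:4][S-:5])cc1` and `Br[C:7]#[CH:9]`. The sulfur compound is a chain of three atoms, C6, N4 and S5, with the phenyl ring on C6. The other molecule has a triple bond between C7, which carries bromine, and C9, which carries hydrogen. The two ends of the chain, C6 and S5, each have to bond to one carbon of that triple bond. Two bonds form on either path, and N4 stays between C6 and S5. Each product has a five-membered ring with sulfur and nitrogen side by side.

The fork is a matter of which end goes to which carbon. On the substituted carbon at carbon path, drawn as `c1ccc([C:6]#[N+:4][S-:5])cc1.Br[C:7]#[CH:9]>>Br[c:7]1[c:6](-c2ccccc2)[n:4][s:5][cH:9]1`, C6-C7 forms and S5-C9 forms. The bromine-bearing carbon is then bonded to the phenyl-bearing carbon, in `Brc1csnc1-c1ccccc1`. On the substituted carbon at sulfur path, drawn as `c1ccc([C:6]#[N+:4][S-:5])cc1.Br[C:7]#[CH:9]>>Br[c:7]1[s:5][n:4][c:6](-c2ccccc2)[cH:9]1`, C6-C9 forms and S5-C7 forms. Here the bromine-bearing carbon is bonded to sulfur, in `Brc1cc(-c2ccccc2)ns1`.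

A note on terms for what comes next: bond orders are Wiberg bond orders in the IAO basis and charges are IAO charges, at B3LYP-D3(BJ)/def2-SVP.

Open questions for these notes. How far has each new bond come at each transition state? Does one of the two run ahead of its partner? How high is each barrier, and is there a gap to speak of? Where do the two transition states part ways, if they do?

Start with the substituted carbon at carbon path. C6-C7 has made 17% of its change in bond order at the transition state of the substituted carbon at carbon path, and S5-C9 has made 20% of its change in bond order. Which of the two has come further there? At the transition state of the substituted carbon at carbon path, S5-C9 and C6-C7 are about equally far along.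

Now the same look at the substituted carbon at sulfur path, with its own pair of new bonds. C6-C9 has made 18% of its change in bond order at the transition state of the substituted carbon at sulfur path, and S5-C7 has made 18% of its change in bond order. Is either one ahead here? At the transition state of the substituted carbon at sulfur path, S5-C7 and C6-C9 are about equally far along.

Next, the heights. The setting, unless another is named: electronic energy, ωB97M-V/def2-TZVP//B3LYP-D3(BJ)/def2-SVP, the gas phase, with a barrier measured from the separated molecules. Set side by side, the barrier in electronic energy above the separated molecules at ωB97M-V/def2-TZVP//B3LYP-D3(BJ)/def2-SVP in the gas phase on the substituted carbon at carbon path, 11.3 kcal/mol, and that on the substituted carbon at sulfur path, 11.9 kcal/mol, are about the same. For the gap itself, the barrier in electronic energy above the separated molecules at ωB97M-V/def2-TZVP//B3LYP-D3(BJ)/def2-SVP in the gas phase of the substituted carbon at sulfur path and that of the substituted carbon at carbon path lie 0.6 kcal/mol apart, which counts as about the same. As the verdict on the fork, the substituted carbon at carbon path and the substituted carbon at sulfur path lie too close to name a winner.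

Where do the saddle points sit on their paths? The transition state is early in both paths. And the two ends of the chain? The two paths are about the same in the charge on C6 and the charge on S5, all at the transition state.

That leaves the two carbons of the triple bond, which swap partners between the paths. The substituted carbon at carbon path has a charge of -0.22 e on C7 at the transition state of the substituted carbon at carbon path and a charge of -0.20 e on C9. The substituted carbon at sulfur path has a charge of -0.26 e on C9 at the transition state of the substituted carbon at sulfur path and a charge of -0.17 e on C7.

Then the two products. The reaction energy in electronic energy between the separate, relaxed molecules of the two sides at ωB97M-V/def2-TZVP//B3LYP-D3(BJ)/def2-SVP in the gas phase on the substituted carbon at carbon path, -89.9 kcal/mol, and that on the substituted carbon at sulfur path, -90.3 kcal/mol, are about the same.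

The barriers come up once more at the end. The barrier in electronic energy above the separated molecules at B3LYP-D3(BJ)/def2-SVP in the gas phase on the substituted carbon at carbon path, 7.8 kcal/mol, and that on the substituted carbon at sulfur path, 8.1 kcal/mol, are about the same.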